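As drawn, the two reactions share one skeleton. In `N/[C:3](=[N:6]\O)[O:9][CH:4]=O` and in `C/[N:6]=[C:3](\N)[O:9][CH:4]=O` a formyl group hangs on O9, which is joined to C3, and C3 carries an amino group and a double bond to N6. The step is `N/[C:3](=[N:6]\O)[O:9][CH:4]=O>>N[C:3]([N:6](O)[CH:4]=O)=[O:9]` for the hydroxy member and `C/[N:6]=[C:3](\N)[O:9][CH:4]=O>>C[N:6]([CH:4]=O)[C:3](N)=[O:9]` for the methyl member. C4-N6 forms and C4-O9 breaks, and the reacting atoms N6, C3, O9 and C4 close a ring of four atoms at the transition state. The one group that varies sits directly on N6, an atom that receives a new bond.

From the structures, the forecaster reasoned that a methyl group should make the nitrogen a somewhat better plain nucleophile. It reasoned that an oxygen directly on the attacking nitrogen would add reactivity toward a carbonyl carbon beyond what basicity suggests. The forecaster argued that the hydroxyl hydrogen could reach the formyl oxygen as charge gathers there along the path, and that a methyl group would offer nothing of the kind. The forecaster judged that these two effects should outweigh the inductive cost of the hydroxy group.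

For what comes next, energies are given in electronic energy at ωB97M-V/def2-TZVP//B3LYP-D3(BJ)/def2-SVP in the gas phase, unless something else is named, and a barrier is counted from the minimum at the reactant end of the path. On the order of the two barriers: the blind forecast that the hydroxy member would have the lower barrier does not hold: the barrier in electronic energy above the minimum at the reactant end of the path at ωB97M-V/def2-TZVP//B3LYP-D3(BJ)/def2-SVP in the gas phase for the methyl member, 20.0 kcal/mol, is lower than that for the hydroxy member, 24.0 kcal/mol. From one member to the other, the calculation gives that the barrier in electronic energy above the minimum at the reactant end of the path at ωB97M-V/def2-TZVP//B3LYP-D3(BJ)/def2-SVP in the gas phase of the hydroxy member lies 4.0 kcal/mol above that of the methyl member. On the size of the gap: the blind forecast of 3.0 kcal/mol for the gap by which the hydroxy member would lie below the other, both barriers taken in electronic energy above the minimum at the reactant end of the path at ωB97M-V/def2-TZVP//B3LYP-D3(BJ)/def2-SVP in the gas phase, came out 7.0 kcal/mol too large.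

The transition states can then be set side by side, where by bond order is meant the Wiberg bond order in the IAO basis, by charge the IAO charge, at B3LYP-D3(BJ)/def2-SVP. The varied group stands on N6. According to the calculation, the charge on N6 at the transition state of the methyl member, -0.32 e, is more negative than that at the transition state of the hydroxy member, -0.21 e. For the bond that breaks, the calculation gives that C4-O9 has covered 51% of the way to its product bond order at the transition state of the hydroxy member, and that C4-O9 has covered 46% of the way to its product bond order at the transition state of the methyl member. For the remaining quantities, the two members are about the same in the share of its change in bond order that C4-N6 has made, the charge on C4 and the charge on O9, all at the transition state. As for the place on the path, the transition state is central in both members. At the geometry's own level the calculation gives a barrier of 22.8 kcal/mol in electronic energy above the minimum at the reactant end of the path at B3LYP-D3(BJ)/def2-SVP in the gas phase for the hydroxy member. Its counterpart is a barrier of 19.1 kcal/mol in electronic energy above the minimum at the reactant end of the path at B3LYP-D3(BJ)/def2-SVP in the gas phase for the methyl member. As for where the step ends, the calculation gives that the reaction energy in electronic energy between the minima at the two ends of the path at ωB97M-V/def2-TZVP//B3LYP-D3(BJ)/def2-SVP in the gas phase for the hydroxy member, -10.1 kcal/mol, is higher than that for the methyl member, -23.8 kcal/mol.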